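Read as drawn, `Fc1ccc([C:2]#[N+:4][CH2-:6])cc1.c1ccc([C:8]#[CH:7])nc1>>Fc1ccc([C:2]2=[N:4][CH2:6][CH:7]=[C:8]2c2ccccn2)cc1` brings two molecules together. One partner, `[CH2-:6][N+:4]#[C:2]c1ccc(F)cc1`, carries a fluorinated phenyl ring on C2, and its chain runs from C2 through N4 to the methylene end C6. The other, `[CH:7]#[C:8]c1ccccn1`, is a terminal alkyne: C7 bears a hydrogen and C8 bears the 2-pyridyl group. Two bonds form, C2-C8 and C6-C7. The C8-C7 triple bond ends as a double bond of the new ring, and the carbon-nitrogen triple bond ends as a double bond as well. The product `Fc1ccc([C:2]2=[N:4][CH2:6][CH:7]=[C:8]2c2ccccn2)cc1` contains a five-membered ring. The one change puts an isopropyl group in place of the 2-pyridyl group, giving the alkyne `[CH:7]#[C:8]C(C)C` and the product `CC(C)[C:8]1=[CH:7][CH2:6][N:4]=[C:2]1c1ccc(F)cc1`. The varied group sits directly on C8, an atom that gains a bond.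

From the structures one would expect the first partner to donate from its occupied orbital into the empty orbital of the alkyne. The forecaster reasoned that a group lowering this empty orbital and polarising it toward C7 should lower the barrier. The forecaster expected the 2-pyridyl group to extend the conjugation of the alkyne and to lower that orbital. It reasoned that the larger orbital coefficient would then sit on C7, where C6 would attack, but it was probably mistaken in taking C6 for the nucleophilic end, which in such a nitrile ylide is usually the nitrile carbon, C2. The isopropyl group was thought to raise the orbital slightly and to offer no conjugation. The forecaster concluded that the 2-pyridyl member would have the lower barrier, and it guessed a definite gap between the two.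

The setting, unless another is named: electronic energy, ωB97M-V/def2-TZVP//B3LYP-D3(BJ)/def2-SVP, the gas phase, with a barrier measured from the separated molecules. The blind forecast that the 2-pyridyl member would have the lower barrier holds: the barrier in electronic energy above the separated molecules at ωB97M-V/def2-TZVP//B3LYP-D3(BJ)/def2-SVP in the gas phase for the 2-pyridyl member, 6.8 kcal/mol, is lower than that for the isopropyl member, 8.7 kcal/mol. As for the size of the difference, the blind forecast of 4.0 kcal/mol for the gap by which the 2-pyridyl member would lie below the other, both barriers taken in electronic energy above the separated molecules at ωB97M-V/def2-TZVP//B3LYP-D3(BJ)/def2-SVP in the gas phase, came out 2.1 kcal/mol too large. Between the two members, the barrier in electronic energy above the separated molecules at ωB97M-V/def2-TZVP//B3LYP-D3(BJ)/def2-SVP in the gas phase of the 2-pyridyl member lies 1.9 kcal/mol below that of the isopropyl member.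

What does each transition state look like, bond by bond? Bond orders are Wiberg bond orders in the IAO basis, at B3LYP-D3(BJ)/def2-SVP. The bond to take up next is C2-C8, whose carbon C8 carries the changed group. The share of its change in bond order that C2-C8 has made at the transition state of the 2-pyridyl member, 13%, is smaller than that at the transition state of the isopropyl member, 19%. The distances of the two forming bonds come next. C2-C8 at the transition state of the 2-pyridyl member, 2.53 Å, is longer than C6-C7, 2.43 Å, and C2-C8 at the transition state of the isopropyl member, 2.51 Å, is longer than C6-C7, 2.42 Å. Across the pair, the two members are about the same in the C2-C8 distance, the C6-C7 distance and the share of its change in bond order that C6-C7 has made, all at the transition state. At the transition state of the isopropyl member, C6-C7 and C2-C8 are about equally far along. The transition state is early in both members.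

Where does the step end? The reaction energy in electronic energy between the separate, relaxed molecules of the two sides at ωB97M-V/def2-TZVP//B3LYP-D3(BJ)/def2-SVP in the gas phase for the 2-pyridyl member, -96.7 kcal/mol, is lower than that for the isopropyl member, -93.7 kcal/mol. The barriers can also be read at the level of the geometries. The barrier in electronic energy above the separated molecules at B3LYP-D3(BJ)/def2-SVP in the gas phase for the isopropyl member, 6.0 kcal/mol, is higher than that for the 2-pyridyl member, 2.3 kcal/mol.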